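Structures first: `C[N:3]([SiH3:7])[C:8](c1ccc([N+](=O)[O-])cc1)=[O:9]>>C/[N:3]=[C:8](\c1ccc([N+](=O)[O-])cc1)[O:9][SiH3:7]`. The forecaster thought of a silyl group crossing the amide unit. The step drawn here, read from left to right, is a 1,3-shift of a silyl group from nitrogen to oxygen.

Reading the drawing: on the left N3 carries the methyl group and the silyl group, and C8 carries the nitro-bearing aryl ring and O9. On the right silicon sits on O9, and C8 is doubly bonded to N3. So Si7-N3 breaks, Si7-O9 forms, C8-O9 drops to a single bond and N3-C8 rises to a double bond. The methyl group and the aryl ring keep their places.

The forecaster pictured silicon bridged between N3 and O9 in a hypervalent geometry. The forecaster reasoned that silicon would tolerate that geometry far better than carbon would. The forecaster argued that the nitro group should pull density off O9 through the ring and C8. That weaker donation should nudge the barrier upward a little. The forecaster inferred one figure for the barrier from these thoughts. Si7-N3 should be stretched past its normal length at the transition state, and Si7-O9 should still be long. Both distances should be roughly symmetric about the bridging silicon. The forecaster expected the two minima to lie close in energy. With silicon midway between N3 and O9, the transition state should be central.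

Now the calculation. It locates a saddle point with a single imaginary frequency of 274i cm-1. The path has a single stage.

What does it cost to get up there? Unless something else is named, an energy here is an electronic energy at ωB97M-V/def2-TZVP on geometries from B3LYP-D3(BJ)/def2-SVP in the gas phase, and a barrier is counted from the reactant at its lowest located minimum. Does a continuum medium move the climb? Going from the gas phase to the SMD (solvation model based on density) continuum model of acetonitrile at B3LYP-D3(BJ)/def2-SVP, in electronic energy, moves the barrier, counted from the reactant at its lowest located minimum, by 0.0 kcal/mol, which counts as about the same. Next, going from the gas phase to the SMD (solvation model based on density) continuum model of toluene at B3LYP-D3(BJ)/def2-SVP, in electronic energy, moves the barrier, counted from the reactant at its lowest located minimum, by 0.1 kcal/mol, which counts as about the same. Over the methods, on the geometries optimised at B3LYP-D3(BJ)/def2-SVP, the saddle point's and those of the minima on both sides, the barrier in electronic energy above the reactant at its lowest located minimum in the gas phase comes to 12.6 kcal/mol at B3LYP-D3(BJ)/def2-SVP, 14.3 kcal/mol at M06-2X/6-311+G(d,p), 11.4 kcal/mol at M06-2X/6-31G(d), 11.1 kcal/mol at PBE0-D3(BJ)/def2-SVP and 10.9 kcal/mol at ωB97M-V/def2-TZVP. The blind forecast of 25.0 kcal/mol for the barrier in electronic energy above the reactant at its lowest located minimum at ωB97M-V/def2-TZVP//B3LYP-D3(BJ)/def2-SVP in the gas phase was 14.1 kcal/mol too high.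

The step as a whole comes with a reaction energy of 2.9 kcal/mol in electronic energy between the separate, relaxed molecules of the two sides at ωB97M-V/def2-TZVP//B3LYP-D3(BJ)/def2-SVP in the gas phase.

Geometry next, starting on the nitrogen side, where the optimised structures have Si7-N3 at 1.80 Å at the reactant end of the path and Si7-N3 at 2.02 Å at the transition state. The forecast of 2.05 Å for Si7-N3 was 0.03 Å too long, which counts as a hit. On the oxygen side the path has Si7-O9 at 1.93 Å and Si7-O9 at 1.72 Å at the product end of the path. The blind forecast of 1.95 Å for Si7-O9 at the transition state was 0.02 Å too long, which counts as a hit.

Then the electronic side of the saddle point. Charges are IAO charges and bond orders are Wiberg bond orders in the IAO basis, at B3LYP-D3(BJ)/def2-SVP. The two bonds to silicon carry an Si7-O9 bond order of 0.45 at the transition state and an Si7-N3 bond order of 0.46. Around the carbon, the calculation has an N3-C8 bond order of 1.53 and a C8-O9 bond order of 1.27. Silicon carries 0.75 e on Si7 at the reactant end of the path and 0.78 e on Si7 at the transition state. The nitrogen carries -0.43 e on N3 at the reactant end of the path and -0.34 e on N3 at the transition state.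

How far have the bonds come at that point? Si7-O9 has covered 59% of the way to its product bond order. Alongside it, Si7-N3 has covered 46% of the way to its product bond order. The two forming and breaking bonds have made 52% of their change in bond order on average. The motion across the barrier gives a second view: of the stretching of the two forming and breaking bonds in the imaginary mode, Si7-O9 makes up 53%. The blind forecast that the transition state would be central holds: this is a central transition state.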